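Reacting atoms and their neighbours, as drawn in `COC(=O)[CH:9]=[N+:4]=[N-:5].N#CC[N:6]=[CH2:2]>>COC(=O)[C@@H:9]1[N:4]=[N:5][N:6](CC#N)[CH2:2]1`: C9 carries one hydrogen and the methyl ester group, and it is the carbon end of the diazo unit C9-N4-N5, with the formal plus charge on N4 and the formal minus charge on N5. On the imine side, C2 is a methylene end, double-bonded to N6, and N6 carries a methylene group bearing the cyano group. The step drawn here, read from left to right, is a 1,3-dipolar cycloaddition of a diazo compound to an imine. Two bonds form: C9-C2 joins the diazo carbon to the imine carbon, and N5-N6 joins the terminal diazo nitrogen to the imine nitrogen. C9-N4 drops to a single bond, and C2-N6 drops to a single bond. The drawn product holds a neutral ring of five atoms, with both formal charges gone. C9 is a stereocentre there, drawn as one configuration, with hydrogen, the ester group, N4 and C2 as its four neighbours. N6 is bonded to N5, C2 and the methylene group of the cyano-bearing side chain. The level is B3LYP-D3(BJ)/def2-SVP throughout, and the kind of energy is electronic; every barrier is taken from the separated molecules; a solvent model enters by single points alone, on the geometries optimised in the gas phase. From a conductor-like polarizable continuum model of acetonitrile to the SMD (solvation model based on density) continuum model of acetonitrile this step's barrier goes from 15.9 kcal/mol to 14.2 kcal/mol: the change of model shifts the barrier by -1.7 kcal/mol. In the class as counted, 65 steps, the barrier shifts by a median of -0.9 kcal/mol, in eight of ten steps by -1.5 kcal/mol to -0.4 kcal/mol; this step, itself counted, lies below that span. When a further step of the class is taken up, the class's rule gives that step's barrier in the SMD model of acetonitrile as the one in the conductor-like model of acetonitrile less 0.9 kcal/mol; the margin on that is 0.6 kcal/mol, the span's greatest distance from the median; that margin is on the change of model alone; more than half of the median shift is margin here (0.6 kcal/mol of 0.9 kcal/mol): the direction carries to a further step, the size much less so. For the step at hand, 15.9 kcal/mol less 0.9 kcal/mol gives 15.0 kcal/mol, beside 14.2 kcal/mol computed in the SMD model of acetonitrile, a distance of 0.8 kcal/mol, outside the margin; the barrier in the conductor-like model of acetonitrile, left as it is, lies 1.7 kcal/mol from the value computed in the SMD model of acetonitrile.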